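Start with the groups on and next to the reacting atoms, in the reaction as drawn: `COc1ccc([C:5](=[O:7])[CH:3]=[C:8]=[O:1])cc1.[CH:4]#[CH:9]>>COc1ccc(-[c:5]2[o:7][cH:4][cH:9][c:8](=[O:1])[cH:3]2)cc1`. The step drawn here, read from left to right, is a [4+2] cycloaddition of an alpha-oxoketene with an alkyne to a 4H-pyran-4-one. What do you find on the left? In `COc1ccc([C:5](=[O:7])[CH:3]=[C:8]=[O:1])cc1`, C5 is a ketone carbon: it carries O7 as its carbonyl oxygen, a phenyl ring with a methoxy group para to C5, and C3. C3 carries one hydrogen and links that ketone carbon to C8. C8 is the ketene carbon, double-bonded to both C3 and O1. And the partner? The alkyne `[CH:4]#[CH:9]` has C4 and C9 joined by a triple bond, and each of the two carries one hydrogen and nothing else. Which atoms join up? O7 bonds to C4, and C8 bonds to C9. You can see that O7-C4 and C8-C9 are the two new bonds on the product side. Which bonds are gone? None is. What happens to the bonds already there? O7-C5 drops to a single bond, C3-C8 drops to a single bond, and C5-C3 rises to a double bond. C4-C9, a triple bond on the left, is a double bond on the right. Now read the right-hand side, the single molecule `COc1ccc(-[c:5]2[o:7][cH:4][cH:9][c:8](=[O:1])[cH:3]2)cc1`. Its new ring has six members, five carbons and one oxygen. O7 is the ring oxygen, between C5 and C4, and C5 bears the phenyl ring with its methoxy group. C8 is a ring carbonyl carbon, bearing O1, between C3 and C9. Electronic energies in the gas phase are used throughout; both levels are run on one set of geometries, from B3LYP-D3(BJ)/def2-SVP; reaction energies are differences between the separate, relaxed molecules of the two sides. At B3LYP-D3(BJ)/def2-SVP this step's reaction energy is -64.1 kcal/mol; at ωB97M-V/def2-TZVP it is -56.6 kcal/mol; that is a shift of +7.5 kcal/mol. In this class, with 277 steps counted, the same change of level shifts the reaction energy by +6.0 kcal/mol in the median, by +4.5 kcal/mol to +7.2 kcal/mol in eight of ten; this step, one of those counted, lies over that span. For a further step of this class, the class's rule gives that step's reaction energy at ωB97M-V/def2-TZVP as the one at B3LYP-D3(BJ)/def2-SVP plus 6.0 kcal/mol, with a margin of 1.5 kcal/mol, that span's farthest reach from its median; the margin is on the shift between the two levels alone, not on how accurate either level is. On this step: -64.1 kcal/mol plus 6.0 kcal/mol gives -58.1 kcal/mol; the calculation at ωB97M-V/def2-TZVP has -56.6 kcal/mol, a gap of 1.5 kcal/mol, inside the margin; a step beyond the span's end nearer the median can still lie inside the margin, which is the span's longer side.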